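The ring of atoms in which the bonds change has five members at the saddle point, and the reaction as drawn supplies them: `C1CC1[N+:6](=[CH2:7])[O-:4].COC[C:8]#[CH:9]>>COC[C:8]1=[CH:9][O:4][N:6](C2CC2)[CH2:7]1`. As drawn, from left to right, this step is a 1,3-dipolar cycloaddition of a nitrone to an alkyne.

Which atoms make up that ring? Three come from the nitrone `[CH2:7]=[N+:6]([O-:4])C1CC1`, in the chain C7, N6, O4. The other two, C8 and C9, come from the alkyne `C#CCOC`.

What does the nitrone bear at its reacting atoms? C7 is a methylene end, joined to N6 by a double bond. N6 carries the formal positive charge. O4 is joined to N6 by a single bond, carries the formal negative charge and bears no other group. The third substituent on N6 is a cyclopropyl group, attached through one of its ring carbons.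

What does the alkyne bear at its reacting atoms? A triple bond joins C8 and C9. C9 is the terminal carbon and bears one hydrogen. C8 bears a methoxymethyl group: a methylene carbon links C8 to the ether oxygen, and that oxygen bears a methyl group.

Which new bonds appear? Two bonds form, C7-C8 and O4-C9. The methylene end of the nitrone joins the alkyne carbon with the methoxymethyl group, and the oxygen end joins the terminal carbon. No bond breaks as drawn.

What becomes of the bonds already present? C7-N6 drops to a single bond. C8-C9 is triple in the alkyne and double in the product. N6-O4 is drawn as a single bond on both sides. The drawn product carries no formal charge on N6 or O4.

What does the product look like? It is `COC[C:8]1=[CH:9][O:4][N:6](C2CC2)[CH2:7]1`, and its ring runs from N6 through C7, C8, C9 and O4 back to N6. C7 is a methylene carbon between N6 and C8. C8 still bears the methoxymethyl group, and C9 still bears its hydrogen. N6 still bears the cyclopropyl group. The bonds inside these two groups are drawn alike on both sides.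

Counted from the complex of the two partners, the energies are electronic, at B3LYP-D3(BJ)/def2-SVP in the gas phase; how far a bond has come is measured by the share made of its change in Wiberg bond order from end to end of the path. 15.7 kcal/mol up to the saddle point, -39.9 kcal/mol from end to end of the path. At the saddle point C7-C8 measures 2.16 Å (bond order 0.35) and O4-C9 measures 2.10 Å (bond order 0.33).

At the saddle point the two forming bonds have come 32% of their way on the mean; its class, 223 steps computed alike, has a median of 31%, with eight of ten from 28% to 33%: this step lies at the upper edge of that span, within a point of its end. These steps split at their median reaction energy, -43.3 kcal/mol: the more downhill half has its saddle points at a median of 29%, the other half at 32%: in this class the bonds have come less far at the saddle points of the more downhill steps; this step is of the less downhill half. Beside two other classes computed alike, from the most downhill on, each with its median reaction energy and the median of how far the bonds have come at its saddle points: this step's class, 223 steps: -43.3 kcal/mol, 31%; a propargyl Claisen-type [3,3]-sigmatropic rearrangement to an allene, 120 steps: -24.9 kcal/mol, 38%; a loss of dihydrogen from a cyclohexa-1,4-diene to an arene, 45 steps: -3.4 kcal/mol, 47%. On a next step of this step's class allow for 3 points to either side of the class's median: eight of ten or more of its steps lie within that; less far the more downhill that next step is.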